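The reacting atoms of `C1[C@H](C)N([C@H]2CCN(C2)c2nc(c([c:5]c2)N(C(=O)c2ccccc2)C[CH:9]=[CH2:3])C)CC1>>C[C@@H]1N([C@@H]2CN(CC2)c2nc(c3N(C(=O)c4ccccc4)C[C@H:9]([c:5]3c2)[CH2:3])C)CCC1` sit on a pyridine ring and an allyl group. C5 is a ring carbon that bears the unpaired electron. The ring carbon next to C5 carries a nitrogen, and this nitrogen also bears a benzoyl group and the allyl group. A methyl group stands on the ring carbon at the other side of that nitrogen-bearing carbon. C9 is the inner alkene carbon of the allyl group, and C3 is its terminal carbon. The bond C9-C5 forms, and C3-C9 becomes a single bond. In the product the unpaired electron stands on C3.

In kind, the step is a five-membered ring closure by an aryl radical on an allyl group.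

The forecaster reasoned that an unstabilised aryl radical would be very reactive. It reasoned that trading a pi bond for a strong new single bond would give a strongly exothermic step with an early transition state. The forecaster judged such closures to be among the fastest radical cyclisations. It argued that bending the chain into a compact shape would add to the barrier, and that freezing the rotations of the allyl arm should add to the free energy. The forming C9-C5 bond should remain long at an early transition state. The ring constraint should make it slightly shorter than in intermolecular additions.

In the reactant the alkene shows a C3-C9 separation of 1.32 Å at the reactant end of the path. The transition state has C9-C5 at 2.27 Å at the transition state, beside C3-C9 measuring 1.35 Å in the transition state. The forecast of 2.30 Å for C9-C5 turned out 0.03 Å too long. The product has C9-C5 of length 1.51 Å at the product end of the path, beside C3-C9 measuring 1.48 Å at the end of the path.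

How large is the barrier? The zero is the reactant-side minimum, with gas-phase free energy (298 K and 1 atm, low modes after Grimme). A neural network potential named OrbMol v2 yielded both geometries and energies. For this closure the calculation yields a barrier that comes to 5.6 kcal/mol. The blind guess of 6.5 kcal/mol for the barrier proved 0.9 kcal/mol too high. For the step as a whole there is a reaction energy of -29.0 kcal/mol from the first minimum to the last. The barrier is that of a single initial conformer. The potential was fitted to ωB97M-V in def2-TZVPD.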